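Start with what the drawings settle. Two dienes, `[CH2:8]=[CH:9]/[CH:6]=[CH:2]/C` and `[CH2:8]=[CH:9]/[CH:6]=[CH:2]/OC(C)=O`, each meet the same partner, `[CH2:5]=[CH:7]C(=O)OC`. The diene chain runs C2, C6, C9, C8, with a methylene end at C8. In the partner, C7 carries the ester group and C5 is a methylene end. C2-C5 forms and C8-C7 forms, and a six-membered ring closes in the product. One thing varies: the group on C2, methyl in one member and acetoxy in the other. That group therefore stands directly on an atom that gains a bond, and not somewhere further off.

What might such a change do? The forecaster reasoned that a donor on C2 would raise the highest occupied orbital of the diene. It expected the methyl group to donate weakly. The acetoxy group was expected to pull two ways: its oxygen lone pair would donate into the diene, while the acyl carbonyl would drain that lone pair and the oxygen would withdraw inductively. The forecaster judged that the lone pair donation would outweigh the pull. It expected a lower barrier for the acetoxy diene, and it named a margin for the gap.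

Barriers are counted from the separated molecules; unless something else is named they are given in electronic energy, in the gas phase, at ωB97M-V/def2-TZVP//B3LYP-D3(BJ)/def2-SVP. On the direction of the effect, the blind forecast that the acetoxy member would have the lower barrier holds: the barrier in electronic energy above the separated molecules at ωB97M-V/def2-TZVP//B3LYP-D3(BJ)/def2-SVP in the gas phase for the acetoxy member, 15.8 kcal/mol, is lower than that for the methyl member, 17.3 kcal/mol. The blind forecast of 1.5 kcal/mol for the gap by which the acetoxy member would lie below the other, both barriers taken in electronic energy above the separated molecules at ωB97M-V/def2-TZVP//B3LYP-D3(BJ)/def2-SVP in the gas phase, came out exactly right, which counts as a hit. Going from the methyl group on C2 to the acetoxy group, the barrier in electronic energy above the separated molecules at ωB97M-V/def2-TZVP//B3LYP-D3(BJ)/def2-SVP in the gas phase of the acetoxy member lies 1.5 kcal/mol below that of the methyl member.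

A gap alone says nothing about the structures, so the saddle points have to be examined. The group sits on C2. The next bond to ask about is C2-C5. Bond orders are Wiberg bond orders in the IAO basis, at B3LYP-D3(BJ)/def2-SVP. The two members are about the same in the C2-C5 distance, the mean share of their change in bond order that the two forming bonds have made and the synchronicity, all at the transition state.

What of the far end of the diene, the bond C8-C7? C8-C7 at the transition state of the methyl member, 2.37 Å, is longer than that bond at the transition state of the acetoxy member, 2.33 Å.

How do the two new bonds compare inside each structure? C8-C7 at the transition state of the methyl member, 2.37 Å, is longer than C2-C5, 2.14 Å, and C8-C7 at the transition state of the acetoxy member, 2.33 Å, is longer than C2-C5, 2.15 Å.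

Where on the path do these saddle points stand? The transition state is early in both members.

Where does the step end? The reaction energy in electronic energy between the separate, relaxed molecules of the two sides at ωB97M-V/def2-TZVP//B3LYP-D3(BJ)/def2-SVP in the gas phase for the acetoxy member, -47.7 kcal/mol, is lower than that for the methyl member, -45.2 kcal/mol.

One check remains, since every barrier so far rests on a single method: what does the method used for the geometries say by itself? The barrier in electronic energy above the separated molecules at B3LYP-D3(BJ)/def2-SVP in the gas phase for the methyl member, 10.9 kcal/mol, is higher than that for the acetoxy member, 9.3 kcal/mol.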